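A forecaster of this step could see the drawn structures, the bonds that change and the setting of the calculation, and it could see no computed number. The reaction as drawn is `C(=O)(c1ccc(cc1)CN([C:7]([O:2][C:1](C)([CH3:5])C)=[O:3])Cc1ncccc1)O>>[C:1](C)(C)=[CH2:5].c1cc(CN(Cc2ncccc2)[C:7](=[O:2])[OH:3])ccc1C(O)=O`. The reaction is a loss of isobutene from a tert-butyl carbamate.

C1 is the central carbon of the tert-butyl group. It is bonded to O2 and to C5, one of its three methyl carbons, and C5 carries H5. O2 joins C1 to the carbonyl carbon C7, and O3 is the carbonyl oxygen. C7 also bears the nitrogen, which carries a pyridylmethyl group and a benzyl group with a carboxylic acid on its ring. Reading across to the products, O3-H5 forms, while C1-O2 and C5-H5 break. C7-O3 drops to a single bond, O2-C7 becomes double, and C1-C5 turns into a double bond.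

The forecaster reasoned that the tertiary carbon C1 would stabilise developing positive charge well. It pictured a polar transition state like a tight ion pair, so C1-O2 should stretch strongly and C5-H5 only moderately. The forecaster reasoned that nitrogen donation into the carbonyl group would make O3 more basic than in a simple ester. It expected this to help O3 pull the proton and to bring the barrier slightly below that of the corresponding tert-butyl ester. The forecaster assumed that the remote benzyl and pyridylmethyl substituents would act only mildly. It reasoned that charge separation would find no stabilisation in the gas phase, so the barrier should gain nothing from that side.

Both geometries and energies stem from OrbMol v2, which is a neural network potential. The potential was trained to match ωB97M-V/def2-TZVPD. Every electronic energy includes a correction from a small network trained on similar steps at the potential's target DFT level. Numbers mean gas-phase electronic energy, counted from the starting minimum. For the step as a whole the computation yields an energy of reaction of 11.0 kcal/mol between the two end minima, the products lying together as one complex. The transition state carries a 42.5 kcal/mol barrier. The blind forecast of 39.0 kcal/mol for the barrier turned out 3.5 kcal/mol too low. The path was followed from one initial conformer.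

Bond orders are of Wiberg's kind, by GFN2-xTB. Around C7 the transition state has C7-O3 with a bond order of 1.32 at the saddle point and O2-C7 with a bond order of 1.40. Between the two carbons of the departing alkene, the computed structure shows C1-C5 with a bond order of 1.36. For the three bonds drawn as forming or breaking, the same structure has O3-H5 with a bond order of 0.30, C1-O2 with a bond order of 0.24 and C5-H5 with a bond order of 0.53.

Distances come next. The new bond to hydrogen shows O3-H5 at 1.37 Å at the transition state, and the product has an O3-H5 separation of 0.98 Å at the product end of the path. At the tert-butyl carbon, the reactant has C1-O2 measuring 1.46 Å at the start of the path, and the saddle point has C1-O2 measuring 2.14 Å in the transition state. The guess of 2.38 Å for C1-O2 came out 0.24 Å too long. The methyl carbon C5 and its hydrogen give a C5-H5 separation of 1.09 Å at the start of the path, set beside C5-H5 measuring 1.27 Å at the saddle point. The guess of 1.27 Å for C5-H5 was right to the printed digit. Zero-point energy is left out of the electronic energies, while a hydrogen moves in this step.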